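In the reaction as drawn, `C[C:3]([CH:8]=[CH2:5])=[CH2:1].c1ccc([CH:2]=[S:7])cc1>>C[C:3]1=[CH:8][CH2:5][S:7][C@H:2](c2ccccc2)[CH2:1]1`, the bonds to be made are C1-C2 and C5-S7; C1-C3, C8-C5 and C2-S7 each drops to a single bond, and C3-C8 rises to a double bond. The step drawn here, read from left to right, is a hetero-Diels-Alder reaction of a diene with a thiocarbonyl compound. On the left stands the diene, a chain of four carbons in the order C1, C3, C8, C5, with a methyl group on C3; C1 and C5 are its methylene ends. Its partner is the thiocarbonyl compound, in which C2 carries a phenyl group and one hydrogen and is double-bonded to S7. On the right stands one molecule, a six-membered ring of five carbons and one sulfur, with its atoms in the order C1, C3, C8, C5, S7, C2. C3-C8 is the one double bond of this ring; C3 bears the methyl group and C8 bears one hydrogen. C2 is a stereocentre, drawn with one configuration, its four neighbours being S7, C1, the phenyl carbon and hydrogen. S7 has C2 and C5 as its two neighbours and bears no formal charge. Electronic energies in the gas phase are used throughout; by reaction energy is meant the difference between the separate, relaxed molecules of the two sides; one set of geometries, optimised at B3LYP-D3(BJ)/def2-SVP, serves both levels. The reaction energy of this step is -36.1 kcal/mol at B3LYP-D3(BJ)/def2-SVP, -40.1 kcal/mol at ωB97M-V/def2-TZVP: a shift of -4.0 kcal/mol. In this class, with 160 steps counted, shifts run from -5.9 kcal/mol to -1.6 kcal/mol in eight cases of ten, with a median of -3.8 kcal/mol; this step is not among those counted; it lies inside that span. With a further step of this class in hand, the class's rule gives that step's reaction energy at ωB97M-V/def2-TZVP as the one at B3LYP-D3(BJ)/def2-SVP less 3.8 kcal/mol, give or take 2.2 kcal/mol (how far that span reaches from its median); that margin is on the change of level alone; 2.2 kcal/mol of margin on a median of 3.8 kcal/mol is more than half: what carries to a further step is the direction of the shift more than its size. This step by the rule: -36.1 kcal/mol less 3.8 kcal/mol comes to -39.9 kcal/mol; the value computed at ωB97M-V/def2-TZVP is -40.1 kcal/mol; the difference, 0.2 kcal/mol, is inside the margin; the rule aside, 4.0 kcal/mol separates the value at B3LYP-D3(BJ)/def2-SVP from the value at ωB97M-V/def2-TZVP.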